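In `CC(C)(c1ccccc1F)[C:5]#[CH:1].C[S:2][OH:7]>>CC(C)(c1ccccc1F)[C:5](=[CH2:1])[S@@:2](C)=[O:7]`, the bonds to be made are C1-H7 and C5-S2, and the bond to be broken is O7-H7.

As drawn, from left to right, this step is a syn addition of a sulfenic acid to an alkyne over five centres, giving the vinyl sulfoxide.

What are the two molecules? `[CH:1]#[C:5]C(C)(C)c1ccccc1F` is a terminal alkyne: C1 carries one hydrogen and a triple bond to C5, and C5 carries a carbon that bears two methyl groups and an aryl ring. That ring is a benzene ring with a fluorine on the ring carbon next to the point of attachment. `C[S:2][OH:7]` is the sulfenic acid: S2 bears a methyl group and O7, and O7 bears H7.

Which alkyne carbon takes which atom? H7 passes from O7 to C1, and S2 bonds to C5. C1, the end carbon of the alkyne, holds two hydrogens in the product. C5, the inner carbon, holds S2, C1 and the carbon with the two methyl groups.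

What do the remaining links between the reacting atoms look like in the product `[CH2:1]=[C:5]([S@@:2](C)=[O:7])C(C)(C)c1ccccc1F`? C1 and C5 are joined there by a double bond, where the alkyne has a triple bond. The sulfur-oxygen link, drawn single in the acid, is drawn double in the product, and O7 carries no hydrogen. S2 has three bonded neighbours, the methyl carbon, O7 and C5, and the drawing gives it a defined configuration.

No structure was relaxed in a solvent model: each such model acts on the gas-phase geometries as they are; all barriers rest on electronic energies from B3LYP-D3(BJ)/def2-SVP; as its zero a barrier has the separated molecules. For this step a barrier of 6.1 kcal/mol in the gas phase stands beside one of 8.9 kcal/mol in a conductor-like polarizable continuum model of acetonitrile; the shift with the change of medium is +2.8 kcal/mol. With 338 steps of this class counted, a median shift of +3.0 kcal/mol is found, and a span of +2.3 kcal/mol to +3.7 kcal/mol for eight of ten; this step belongs to those counted and lies within that span. Should a further step of the class come up, to get the barrier in the conductor-like model of acetonitrile, add 3.0 kcal/mol to the one in the gas phase; the margin on that is 0.7 kcal/mol, the farthest that the span runs from its median; the margin takes up the spread of the shift: how near a continuum model comes to a real solvent is another matter. With this step's own numbers the rule reads 6.1 kcal/mol plus 3.0 kcal/mol, or 9.1 kcal/mol; the calculation in the conductor-like model of acetonitrile gives 8.9 kcal/mol, a distance of 0.2 kcal/mol, inside the margin; with nothing added the gap would be 2.8 kcal/mol.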